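`C/[N:2]=[N:3]/[N:7]=[CH2:4]`

Four atoms carry the whole change: N2, N3, N7 and C4, which at the saddle point make up a ring of four reacting atoms. The reactant `C/[N:2]=[N:3]/[N:7]=[CH2:4]` is an open chain. A methyl group sits on N2, then come N3 and N7, and the chain stops at the methylene carbon C4. In the product `C[N:2]1[N:3]=[N:7][CH2:4]1` the two chain ends are joined, so the only new bond is C4-N2, which forms. The other three bonds of the chain swap their drawn orders. C4-N7 drops to a single bond. N3-N7 rises to a double bond. N3-N2 drops to a single bond. No bond breaks, and the methyl group stays on N2 throughout.

Note to self on how the numbers were made: the saddle point and the two minima beside it were optimised at B3LYP-D3(BJ)/def2-SVP, and each further level is a single point on those structures.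

Questions to keep open while reading on. How high is the barrier for closing this chain? How does the number differ once the dispersion term is left out, and once both functional and basis set are swapped? On which side of the reactant does the product lie?

Convention for everything below: energies are given in electronic energy at B3LYP-D3(BJ)/def2-SVP in the gas phase, unless something else is named, and a barrier is counted from the minimum at the reactant end of the path. At the geometry's own level, the calculation finds a barrier in electronic energy above the minimum at the reactant end of the path at B3LYP-D3(BJ)/def2-SVP in the gas phase that comes to 35.3 kcal/mol. For the product end it returns a 9.1 kcal/mol reaction energy in electronic energy between the minima at the two ends of the path at B3LYP-D3(BJ)/def2-SVP in the gas phase.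

Next level by name, same basis set, with a barrier in electronic energy above the minimum at the reactant end of the path at B3LYP/def2-SVP//B3LYP-D3(BJ)/def2-SVP in the gas phase that comes to 35.6 kcal/mol. Set against B3LYP-D3(BJ)/def2-SVP, B3LYP/def2-SVP//B3LYP-D3(BJ)/def2-SVP moves the barrier, counted from the minimum at the reactant end of the path, by 0.2 kcal/mol, which counts as about the same, both in electronic energy in the gas phase. The product end comes with a 9.5 kcal/mol reaction energy in electronic energy between the minima at the two ends of the path at B3LYP/def2-SVP//B3LYP-D3(BJ)/def2-SVP in the gas phase.

Then the remaining level, where the single points yield a barrier in electronic energy above the minimum at the reactant end of the path at M06-2X/def2-TZVP//B3LYP-D3(BJ)/def2-SVP in the gas phase that comes to 37.1 kcal/mol. The product end there has a 7.5 kcal/mol reaction energy in electronic energy between the minima at the two ends of the path at M06-2X/def2-TZVP//B3LYP-D3(BJ)/def2-SVP in the gas phase. As for the shift, set against B3LYP-D3(BJ)/def2-SVP, M06-2X/def2-TZVP//B3LYP-D3(BJ)/def2-SVP raises the barrier, counted from the minimum at the reactant end of the path, by 1.7 kcal/mol, both in electronic energy in the gas phase.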